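The ring in which the bonds change, at the saddle point of `C[C:4](C)=[S+:2][O-:7].C[C:9]#[C:1]c1ccccc1Cl>>C[C:4]1(C)[S:2][O:7][C:1](c2ccccc2Cl)=[C:9]1C`, holds five atoms: C4, S2, O7, C1 and C9.

As drawn, from left to right, this step is a 1,3-dipolar cycloaddition of a sulfine (a thiocarbonyl oxide) to an alkyne.

What can be read off the drawn structures? C4 carries two methyl groups and is double-bonded to S2, and S2 bears O7 with its negative charge. In the other molecule, C9 carries a methyl group and C1 carries the ortho-chlorophenyl group. Two bonds form: C4-C9 and O7-C1. C4-S2 drops to a single bond. In the product, C1 and C9 are joined by a double bond, and S2 and O7 stay bonded to each other inside the new ring.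

Where do the geometries come from? The saddle point and the minima on both sides were optimised at B3LYP-D3(BJ)/def2-SVP, and every other level here is a single point on those geometries. How much does the barrier of this one saddle point depend on the level? What follows is electronic energy at B3LYP-D3(BJ)/def2-SVP in the gas phase wherever nothing else is named, with each barrier counted from the separated molecules.

What does the dispersion term do at the geometry's own level? At B3LYP-D3(BJ)/def2-SVP, in electronic energy, the D3(BJ) dispersion term lowers the barrier, counted from the separated molecules, by 11.3 kcal/mol.

Which shift belongs to each of the other levels? Set against B3LYP-D3(BJ)/def2-SVP, B3LYP/6-31G(d)//B3LYP-D3(BJ)/def2-SVP raises the barrier, counted from the separated molecules, by 11.5 kcal/mol, both in electronic energy in the gas phase. With a new method and a new basis set in place, set against B3LYP-D3(BJ)/def2-SVP, ωB97M-V/def2-TZVP//B3LYP-D3(BJ)/def2-SVP raises the barrier, counted from the separated molecules, by 10.6 kcal/mol, both in electronic energy in the gas phase. The remaining level stands beside it: set against B3LYP-D3(BJ)/def2-SVP, ωB97X-D/def2-TZVP//B3LYP-D3(BJ)/def2-SVP raises the barrier, counted from the separated molecules, by 13.5 kcal/mol, both in electronic energy in the gas phase.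

How high, then, is the barrier at each level? On the geometries optimised at B3LYP-D3(BJ)/def2-SVP, the saddle point's and those of the minima on both sides, the barrier in electronic energy above the separated molecules in the gas phase comes to 14.9 kcal/mol at B3LYP-D3(BJ)/def2-SVP, 26.4 kcal/mol at B3LYP/6-31G(d), 26.2 kcal/mol at B3LYP/def2-SVP, 25.4 kcal/mol at ωB97M-V/def2-TZVP and 28.3 kcal/mol at ωB97X-D/def2-TZVP.

What remains open is the energy between the two ends of the step, with the separate molecules on the left and the ring on the right. The geometry's own level has a -54.2 kcal/mol reaction energy in electronic energy between the separate, relaxed molecules of the two sides at B3LYP-D3(BJ)/def2-SVP in the gas phase. Beside it stand a -41.6 kcal/mol reaction energy in electronic energy between the separate, relaxed molecules of the two sides at B3LYP/6-31G(d)//B3LYP-D3(BJ)/def2-SVP in the gas phase and a -43.2 kcal/mol reaction energy in electronic energy between the separate, relaxed molecules of the two sides at B3LYP/def2-SVP//B3LYP-D3(BJ)/def2-SVP in the gas phase. The two remaining levels give a -44.9 kcal/mol reaction energy in electronic energy between the separate, relaxed molecules of the two sides at ωB97M-V/def2-TZVP//B3LYP-D3(BJ)/def2-SVP in the gas phase and a -41.1 kcal/mol reaction energy in electronic energy between the separate, relaxed molecules of the two sides at ωB97X-D/def2-TZVP//B3LYP-D3(BJ)/def2-SVP in the gas phase.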